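A: The forecaster saw the structures and the bonds that change, and it saw no number of the calculation. The reaction as drawn is `O=[N+](c1cc(S(=O)(/N=c2\s[c:9](c(C)n2C)[CH:7]=[CH2:2])=O)ccc1)[O-].F[C:4](F)F>>F[C:4]([CH2:2][CH:7][c:9]1s/c(n(C)c1C)=N\S(=O)(=O)c1cccc([N+]([O-])=O)c1)(F)F`.

B: What kind of step is that?

A: In kind, the step is an attack of a carbon radical at the methylene end of a vinyl arene.

B: Which atoms should I watch?

A: C7 and C2 make up the vinyl group on ring carbon C9, with C2 as its methylene end. C4 is the carbon of the trifluoromethyl radical. C2-C4 forms, and C2-C7 turns into a single bond. C7-C9 is drawn single on both sides, and in the product C7 bears the unpaired electron.

B: What did the forecaster make of those structures?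

A: The forecaster reasoned that the trifluoromethyl radical would be electrophilic and would attack C2, since that carbon carries only hydrogens. It thought the vinyl group on the ring would be a good donor, and it judged that the ring's nitrogen and sulfur atoms would outweigh the pull of the sulfonyl and nitroaryl groups. The forecaster expected a strongly exothermic addition, because a new carbon-carbon single bond would replace a pi bond and the product radical should gain stabilization from the ring.

B: And the transition state?

A: The forecaster concluded that it should be very early, with little bond formation at C2. The forecaster expected the forming bond to stay long there.

B: Did anything count against an easy addition?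

A: The forecaster reasoned that the two partners would give up some mutual attraction at the transition state, and that this should add to the barrier.

B: Now the calculation. What stands behind its numbers?

A: OrbMol v2 (a neural network potential) yielded both geometries and energies. Values are gas-phase electronic energy, counted from the complex of the two partners.

B: How high is the step?

A: The addition has a barrier of 4.2 kcal/mol. The blind forecast of 3.0 kcal/mol for the barrier ended up 1.2 kcal/mol too low. Only one starting arrangement and conformer of the partners was followed.

B: And its energy balance?

A: Beside that barrier stands a reaction energy of -44.3 kcal/mol, between the two end minima.

B: What do the structures show for the vinyl bond?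

A: Side by side, the three pictures show C2-C7 of length 1.33 Å at the reactant end, a C2-C7 distance of 1.34 Å at the saddle point and a C2-C7 distance of 1.49 Å at the product end of the path.

B: And the bond to the ring?

A: The same three pictures show C7-C9 of length 1.45 Å at the reactant end, a C7-C9 distance of 1.45 Å at the transition state and a C7-C9 distance of 1.38 Å at the product end.

B: That leaves the forming bond.

A: The optimised structures show C2-C4 of length 1.52 Å at the end of the path and a C2-C4 distance of 2.55 Å at the saddle point. The guess of 2.40 Å for C2-C4 was 0.15 Å too short. The potential was built to copy ωB97M-V with def2-TZVPD.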